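Bonds to make and break in `C[Se@@:3](=[O:8])[C@@:5](C)(C=O)[CH3:9]>>C[Se:3][OH:8].C[C:5](C=O)=[CH2:9]`: H9-O8 forms, H9-C9 and C5-Se3 break. As drawn, from left to right, this step is a selenoxide syn elimination.

Notes to self on the reactant, `C[Se@@](=O)C(C)(C)C=O`: one neutral molecule, with Se3 as the atom to watch. Se3 carries three partners as drawn: a methyl group, O8 through a double bond, and C5 through a single bond. C5 is a quaternary carbon. Beyond Se3 it carries a formyl group, a methyl group that plays no part in the bond changes, and a second methyl group, whose carbon is C9. H9 is one of the three hydrogens on C9. C5 has no hydrogen of its own, and H9 ends on O8, the oxygen attached to Se3. C5-Se3 is the one bond joining the selenium part of the reactant to its carbon part, so one molecule gives two. Two further bonds change order, and neither of them counts as forming or breaking: C9-C5 rises to a double bond and Se3-O8 drops to a single bond. At the saddle point the reacting atoms form a ring of five atoms; going round, these are Se3, O8, H9, C9 and C5. The formyl group and the methyl group on Se3 keep their bonds throughout. New in the products: a hydroxyl group on Se3 in `C[Se]O`, and a methylene end on C5 in `C=C(C)C=O`.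

Both barriers count from the reactant at its lowest located minimum, at B3LYP-D3(BJ)/def2-SVP in the gas phase, with geometries and harmonic frequencies of that level; in this class one molecule passes through the saddle point. Zero-point energy is what a molecule's vibrations keep at absolute zero; a barrier takes in its change from starting point to saddle point. 13.3 kcal/mol in electronic energy, 10.2 kcal/mol with zero-point energy: a correction of -3.1 kcal/mol. 69 reactions counted for the class: a median correction of -3.6 kcal/mol, four in five between -3.9 kcal/mol and -3.3 kcal/mol. Among these reactions a correction of -3.6 kcal/mol brought the electronic barrier to the one with zero-point energy, within a margin of 0.3 kcal/mol, in at least four cases in five. What the median correction gives here, 9.7 kcal/mol, misses the computed 10.2 kcal/mol by 0.5 kcal/mol: outside the margin. This step's electronic barrier is better taken from ωB97M-V/def2-TZVP, which on the same geometries gives 22.6 kcal/mol.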